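Which bonds change in `C[C:9](=O)[O:7][C:8](O)=[C:5]=N>>[H]/N=[C:5](/[C:9](C)=O)[C:8](O)=[O:7]`, and what margin does the barrier of a further step of this class call for? At the saddle point the bonds change in a ring of four reacting atoms: C5, C8, O7 and C9. In this step, as in every member of its class, a carbon-carbon bond forms, a carbon-oxygen bond breaks, a carbon-oxygen single bond becomes a double bond and a carbon-carbon double bond becomes a single bond; the members are steps that start from one molecule, all from a public data set and recomputed here. For the class it counts which bonds change and which of them share an atom, nothing else in the molecule; no member has more than 10 non-hydrogen atoms. The reactant is an open chain with an ester link at its centre. C9 is the carbonyl carbon of an acetyl group: it bears a methyl group and a carbonyl oxygen, and it is joined through O7 to C8. Besides O7, C8 carries a hydroxyl group, and it is double-bonded to C5. C5 is the central atom of a cumulated chain, double-bonded to C8 on one side and to a nitrogen on the other, and that nitrogen bears one hydrogen. C5 carries no further group. In the step, C5-C9 forms, joining the central carbon of the chain to the acetyl carbon. C9-O7 breaks, which parts the acetyl group from O7. C8-O7 rises to a double bond. C8-C5 drops to a single bond. New in the product are a ketone at C9, bonded to C5 in place of O7, and a carboxylic acid group at C8, made up of O7 and the hydroxyl group. C5 now bears both of these carbons and an imine nitrogen. The two barriers are taken from the minimum at the reactant end of the path; one level serves throughout, B3LYP-D3(BJ)/def2-SVP, for geometries and harmonic frequencies too; free energies are for an ideal gas at 1 atm, 298.15 K; in this class one molecule passes through the saddle point. A free energy of activation holds more than the electronic barrier: the changes in zero-point energy and thermal enthalpy, and the entropy change times minus the temperature. -0.9 kcal/mol: that is the correction of this step, whose barrier is 39.2 kcal/mol in electronic energy and 38.3 kcal/mol in free energy. The class is counted over 79 steps: their median correction is -1.8 kcal/mol, and four in five of them fall between -3.5 kcal/mol and -0.3 kcal/mol; the step told here lies inside that range. Taking 1.8 kcal/mol off the electronic barrier of each of these steps gave the one in free energy to within 1.7 kcal/mol in at least four cases in five: the margin to keep. For this step the median correction gives 37.4 kcal/mol, the computed barrier 38.3 kcal/mol: a gap of 0.9 kcal/mol, inside the margin.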